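At the reactant end of the path nothing has happened yet: one open chain, every bond as drawn. The step as drawn is `O=C[C:9](CCCC/[CH:8]=[CH:7]/[CH:5]=[CH2:1])=[CH2:4]>>O=C[C@@:9]12CCCC[C@H:8]1[CH:7]=[CH:5][CH2:1][CH2:4]2`. The step drawn here, read from left to right, is an intramolecular Diels-Alder reaction.

Read the drawing from the left. C1, C5, C7 and C8 make up the diene, with double bonds at C1-C5 and C7-C8. C1 and C8 are its two ends, and C5 and C7 are its middle. C4 and C9 carry the other double bond, where C4 is a methylene end and C9 also bears the aldehyde group. Four methylene groups tie C9 to C8, so both reacting parts sit in one molecule.

Two bonds form: C1-C4 closes at one side and C8-C9 at the other. C5-C7 rises to a double bond, while C1-C5, C7-C8 and C4-C9 each drop to a single bond. In the drawn product two six-membered rings share one bond. C8 and C9 are the carbons at the ring fusion, and the remaining ring double bond lies between C5 and C7.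

A chemist planning this wants numbers on that drawing. For those numbers, the setting, unless another is named: electronic energy, B3LYP-D3(BJ)/def2-SVP, the gas phase, with a barrier measured from the minimum at the reactant end of the path. Likewise, the charges are IAO charges and the bond orders are of Wiberg's kind, in the IAO basis.

The atoms to look at are C1 with C4, and C8 with C9. The point at 4% of the stretch of the path in which the bonds change has an electronic energy at B3LYP-D3(BJ)/def2-SVP in the gas phase of 8.0 kcal/mol above the minimum at the reactant end of the path, with 2.66 Å for C1-C4 (bond order 0.08), 2.74 Å for C8-C9 (0.04).

Where does the transition state lie? The transition state is reached at 42% of the stretch of the path in which the bonds change.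

How high is the climb to it? The calculation finds a 15.7 kcal/mol barrier at B3LYP-D3(BJ)/def2-SVP in the gas phase, in electronic energy, above the minimum at the reactant end of the path, and beside it stands a 21.2 kcal/mol barrier at ωB97M-V/def2-TZVP//B3LYP-D3(BJ)/def2-SVP in the gas phase, in electronic energy, above the minimum at the reactant end of the path.

Is that transition state early or late? Early or late is judged here by the bond orders: on average the two forming bonds have come 33% of their way at the transition state (early under 40%, late over 60%), which makes it early; the place on the way, in per cent of the stretch, is a second measure.

The path runs in one stage.

The optimised saddle point has a trans ring fusion, and the carbonyl group on C9 is s-trans, with its oxygen on the side of its bond to C9 away from the double bond C4-C9.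

What do C1-C4 and C8-C9 look like past the top of the climb? The point at 99% of the stretch of the path in which the bonds change has an electronic energy at B3LYP-D3(BJ)/def2-SVP in the gas phase of 21.0 kcal/mol below the minimum at the reactant end of the path, with 1.56 Å for C1-C4 (bond order 0.99), 1.75 Å for C8-C9 (0.85).

From the point at 99% of that stretch the energy has 8.4 kcal/mol yet to fall to the minimum at the product end of the path. For the step as a whole, the calculation arrives at a reaction energy of -29.4 kcal/mol at B3LYP-D3(BJ)/def2-SVP in the gas phase, in electronic energy, between the minima at the two ends of the path.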